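The first look falls on the drawn step: `CC[C:1]#[N+:7][CH2-:9].C1C[CH:2]=[CH:3]O1>>CC[C:1]1=[N:7][CH2:9][C@H:2]2CCO[C@@H:3]12`. The forecaster thought of a three-atom dipole meeting the carbon-carbon double bond of a cyclic ether. It reasoned that the pairing would be a poor one from the start.

The step drawn here, read from left to right, is a 1,3-dipolar cycloaddition of a nitrile ylide to an alkene.

Partner A is `[CH2-:9][N+:7]#[C:1]CC`, which bears C1, N7 and C9, and partner B is `[CH:2]1=[CH:3]OCC1`, which bears C2 and C3. In the drawing two bonds form, C1-C3 and C9-C2. C1 carries the ethyl group, C9 is the methylene end of partner A, and C3 bears the ring oxygen. The new ring is fused to the old one at C2 and C3.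

How would the two new bonds share the work? The forecaster reasoned that partner A would be a nucleophilic dipole and that partner B would be electron rich. It expected a poor frontier-orbital match between them. In the forecaster's view C1 would act as a carbene-like, electrophilic centre and C9 as a carbanion-like one. The forecaster judged that the best stabilizing contact would be the empty orbital at C1 meeting the filled orbital of partner B. It expected C1-C3 to be the shorter and more advanced bond, and C9-C2 should trail it at a clearly greater length.

Where on the path would the saddle point sit? The step should be strongly exergonic, and the orbitals should be mismatched. The forecaster concluded that the saddle point would come early, with long forming bonds.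

How high should it stand? The forecaster assumed that uniting two molecules would add an entropic cost to an estimated electronic barrier. The forecaster judged that sum to be the free energy barrier.

How far apart do the reacting carbons stand? The optimised structure has a C1-C3 distance of 2.40 Å at the transition state, with a C1-C3 distance of 1.53 Å at the product end of the path for comparison. The blind forecast of 2.20 Å for C1-C3 at the transition state proved 0.20 Å too short.

The other new bond comes with a C9-C2 distance of 2.53 Å and a C9-C2 distance of 1.55 Å at the product end of the path. The blind forecast of 2.55 Å for C9-C2 at the transition state proved 0.02 Å too long, which counts as a hit. C1-C3 at the transition state, 2.40 Å, is shorter than C9-C2, 2.53 Å.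

Next comes the bonding itself. Bond orders are Wiberg bond orders in the IAO basis and charges are IAO charges, at B3LYP-D3(BJ)/def2-SVP. The saddle point has a C1-C3 bond order of 0.23 at the transition state and a C9-C2 bond order of 0.23. The bonds within the partners show a C3-C2 bond order of 1.59 and a C9-N7 bond order of 1.44. Where do the new bonds stand on their way to the product? At the transition state, C1-C3 and C9-C2 are about equally far along, and on average the two forming bonds stand at 24% of their change in bond order at the transition state. The blind forecast that the transition state would be early holds: the saddle point is early. Along the path the bonds change in one stage.

Which pair of frontier orbitals lies closer in energy? The gap from the HOMO of partner A to the LUMO of partner B at B3LYP-D3(BJ)/def2-SVP, 6.1 eV, is larger than the gap from the HOMO of partner B to the LUMO of partner A at B3LYP-D3(BJ)/def2-SVP, 5.7 eV.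

What remains is the energy of the step. Unless something else is named, barriers are counted from the separated molecules and given in free energy (low modes after Grimme, 1 atm), in the gas phase, at ωB97M-V/def2-TZVP//B3LYP-D3(BJ)/def2-SVP. Across the whole step the calculation has a reaction energy of -58.1 kcal/mol between the separate, relaxed molecules of the two sides, in free energy (low modes after Grimme, 1 atm) at ωB97M-V/def2-TZVP//B3LYP-D3(BJ)/def2-SVP in the gas phase.

What does the saddle point cost the two partners? The electronic distortion energy of partner B at B3LYP-D3(BJ)/def2-SVP in the gas phase, 4.6 kcal/mol, is smaller than that of partner A, 11.4 kcal/mol. The 11.4 kcal/mol of electronic energy to distort partner A, the 4.6 kcal/mol of electronic energy to distort partner B and the electronic interaction energy of -10.8 kcal/mol between them add up to the barrier of 5.2 kcal/mol in electronic energy above the separated molecules at B3LYP-D3(BJ)/def2-SVP in the gas phase.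

In the end the step faces a barrier that comes to 22.1 kcal/mol above the separated molecules, in free energy (low modes after Grimme, 1 atm) at ωB97M-V/def2-TZVP//B3LYP-D3(BJ)/def2-SVP in the gas phase. The blind forecast of 21.0 kcal/mol for the barrier in free energy (low modes after Grimme, 1 atm) above the separated molecules at ωB97M-V/def2-TZVP//B3LYP-D3(BJ)/def2-SVP in the gas phase proved 1.1 kcal/mol too low, which counts as a hit.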